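The bonds that have to be made and broken carry the atom labels of this drawing: `c1ccc(-[c:6]2nc[cH:2][n:9][n:4]2)cc1.CC(=O)[C:5]#[CH:7]>>CC(=O)[c:5]1[c:6](-c2ccccc2)nc[cH:2][cH:7]1.[N:9]#[N:4]`. The step drawn here, read from left to right, is a Diels-Alder reaction of a triazine or pyridazine with an alkyne in which dinitrogen leaves in the same kinetic step. From the saddle point the path followed at this level leads down to the aromatic ring and dinitrogen and passes the bicyclic adduct's geometry without stopping at a minimum.

Two bonds form, C6-C5 and C2-C7, and each joins a carbon atom of the triazine to a carbon atom of the alkyne. Two bonds break, C6-N4 and N9-C2, and each joins a carbon atom of the triazine ring to a nitrogen atom of the same ring. The triazine is a six-membered ring with three nitrogen atoms and one phenyl group. C6 carries that phenyl group and C2 carries a hydrogen atom, and the chain C6, N4, N9, C2 links these two carbon atoms through the adjacent nitrogen pair. The alkyne is also a ketone: C5 carries an acetyl group, C7 carries a hydrogen atom, and C5-C7 is drawn as the triple bond. On the product side stand a pyridine and dinitrogen. The pyridine ring holds six atoms, one of them nitrogen; two of the six come from the alkyne and four from the triazine. In this ring the acetyl group on C5 and the phenyl group on C6 stand on bonded carbon atoms, and C5-C7 is drawn as an aromatic ring bond. N4 and N9 make up the dinitrogen molecule, where N4-N9, a ring bond of the triazine, is drawn as a triple bond.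

A single level serves throughout, B3LYP-D3(BJ)/def2-SVP in the gas phase, for geometries and harmonic frequencies too; in this class two molecules become two others; for both reaction energies the reactant side's energy is taken off the product side's: a difference between the separate, relaxed molecules of the two sides. The correction of this step is +1.0 kcal/mol: its reaction energy is -96.6 kcal/mol in electronic energy and -95.6 kcal/mol with zero-point energy. Zero-point energy is what vibrations hold even at absolute zero: the correction is the product side's zero-point energy less the reactant side's. For the 2,071 computed steps of whatever class in which two molecules become two others, the largest with 23 non-hydrogen atoms, the median of the corrections is +1.2 kcal/mol and four in five fall between -0.2 kcal/mol and +1.8 kcal/mol; where no class is known, add 1.2 kcal/mol to the electronic reaction energy and keep a margin of 1.4 kcal/mol. A step run backwards has the opposite correction, though, so that estimate holds only for steps like those counted. Among 156 counted steps of this class the median correction is +1.0 kcal/mol; +0.6 kcal/mol to +1.4 kcal/mol holds four in five; this step's own correction lies inside that range. The class's rule gives a further step's reaction energy with zero-point energy as its electronic reaction energy plus 1.0 kcal/mol, give or take 0.4 kcal/mol (how far that range reaches from its median); such a margin covers the correction alone and says nothing of how accurate either reaction energy is. For this step the count of molecules alone leads to -95.4 kcal/mol, the calculation to -95.6 kcal/mol: a gap of 0.2 kcal/mol, inside the count's margin of 1.4 kcal/mol. The class's rule on this step: -96.6 kcal/mol plus 1.0 kcal/mol gives -95.6 kcal/mol, which is the computed value to the tenth; here the class's rule comes nearer.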